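In `C[C:1]1(C)[O:4][CH:5]=[C:2]1c1ccccc1>>C[C:1](C)=[C:2](c1ccccc1)[CH:5]=[O:4]` the one bond that has to break is O4-C1, and no pair of atoms lying apart in the reactant gets joined. Making bonds here means raising orders between atoms that are already neighbours. The reactant is a small unsaturated cyclic ether: a four-membered ring of C1, O4, C5 and C2, with O4 as its single oxygen and C5-C2 as its double bond. Going round the substituents: C1 is the saturated ring carbon and carries two methyl groups. C2 carries a phenyl group, attached directly to the ring. C5 lies between O4 and C2 and carries one hydrogen. O4 has nothing on it beyond its two ring bonds. Note that the methyl-bearing carbon and the phenyl-bearing carbon are ring neighbours. When O4-C1 breaks, the ring opens to a chain running C1, C2, C5, O4. C5-C2 drops to a single bond. C2-C1 rises to a double bond, and O4-C5 rises to a double bond. The product is an open-chain aldehyde: C5 and O4 make up the new aldehyde group on C2, and C1 now ends a new carbon-carbon double bond.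

This reaction's class has a card (the numbers of one class's reactions, counted together), which rests on 58 reactions of our own computing; each is, as drawn, a four-electron ring opening of a 2H-oxete; without exception they start from 2H-oxete, 3-methyl-2H-oxete, or a 2,2-dimethyl-2H-oxete with a group at position 3. At ωB97M-V/def2-TZVP//B3LYP-D3(BJ)/def2-SVP in the gas phase, all energies are electronic; a barrier counts from the minimum at the reactant end of the path. From 25.6 kcal/mol to 30.1 kcal/mol run the middle eight tenths of the card's barriers; the median of all is 27.9 kcal/mol. With each member left out in turn, the median of the others misses its barrier by 1.4 kcal/mol on the mean and comes within two kcal/mol for 76% of them. Left out in its turn, this reaction is given 27.9 kcal/mol. This reaction's barrier from the calculation itself is 28.2 kcal/mol. This reaction's barrier falls inside the span of eight of ten of the card's barriers. By 0.3 kcal/mol the estimate is too low: a miss smaller than the card's mean error, 1.4 kcal/mol. At the saddle point, O4-C1: between 2.06 Å and 2.12 Å in eight of ten of the card's reactions, 2.09 Å by the card's estimate, 2.08 Å in the calculation.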